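Which bonds have to be made and broken between the labelled atoms of `O=[C:2]=[CH:9]Cl.CO[C:3](C)=[C:5]=O>>CO[C@@:3]1(C)[C:2](=O)[C@H:9](Cl)[C:5]1=O`? The step drawn here, read from left to right, is a [2+2] cycloaddition of two ketenes to a cyclobutane-1,3-dione.

Two bonds form, C9-C5 and C2-C3. Each joins the carbonyl carbon of one ketene to the substituted carbon of the other. No single bond of the reactants is broken. The double bonds C9-C2 and C3-C5 each drop to a single bond.

What are the two molecules? In `O=[C:2]=[CH:9]Cl`, a ketene, C2 is the carbonyl carbon and C9 carries one hydrogen and one chlorine. In `CO[C:3](C)=[C:5]=O`, also a ketene, C5 is the carbonyl carbon and C3 carries a methoxy group and a methyl group.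

What stands at the reacting atoms in the product? In `CO[C@@:3]1(C)[C:2](=O)[C@H:9](Cl)[C:5]1=O` the ring of four carbons runs C3, C2, C9, C5, with the carbonyl carbons C2 and C5 each joined to both C3 and C9. The drawing fixes the configuration at C3 and at C9.

The geometries are those optimised in the gas phase, and a solvent model enters by single-point energies on them; barriers are told in electronic energy, at B3LYP-D3(BJ)/def2-SVP; barriers are heights above the separated molecules. For this step a barrier of 4.4 kcal/mol in the gas phase stands beside one of 2.3 kcal/mol in a conductor-like polarizable continuum model of toluene, and the shift is -2.1 kcal/mol. Looking at all 51 counted steps of this class, the shift of the barrier has -2.5 kcal/mol as its median and -3.5 kcal/mol to -1.7 kcal/mol as the span of eight in ten; this step belongs to those counted and lies within that span. Should a further step of the class come up, the estimate of the barrier in the conductor-like model of toluene is the value in the gas phase less 2.5 kcal/mol, plus or minus 1.0 kcal/mol, the farthest that the span runs from its median; the margin tells how well the one medium's barrier can stand in for the other's, nothing on the continuum model's accuracy. On the present step 4.4 kcal/mol less 2.5 kcal/mol comes out at 1.9 kcal/mol, beside 2.3 kcal/mol computed in the conductor-like model of toluene, so that 0.4 kcal/mol lies between the two, inside the margin; without the 2.5 kcal/mol of the rule the gap is 2.1 kcal/mol.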